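`Cl[c:4]1o[cH:6][cH:7][cH:2]1.CC/[CH:8]=[CH:9]/C=O`

Two carbon-carbon bonds have to be made: C4-C9 forms and C6-C8 forms. They join the furan `Cl[c:4]1o[cH:6][cH:7][cH:2]1` to the enal `CC/[CH:8]=[CH:9]/C=O`. C4 is the ring carbon that bears the chlorine, and C6 is the ring carbon on the other side of the ring oxygen. C9 is the alkene carbon next to the aldehyde group, and C8 carries the ethyl group. No bond is broken outright. Within the furan, C4-C2 drops to a single bond and C7-C6 drops to a single bond, while C2-C7 rises to a double bond. In the enal, C9-C8 drops to a single bond. The outcome is the oxygen-bridged bicycle `CC[C@@H]1[C@H]2C=C[C@](Cl)(O2)[C@H]1C=O`, in which the chlorine stands on a bridgehead and the aldehyde group and the ethyl group stand on neighbouring carbons.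

At the saddle point the reacting atoms C4, C2, C7, C6, C8 and C9 form a ring of six atoms. The arrangement is endo, and the enal is s-cis. This saddle point and the minima on both sides were optimised at B3LYP-D3(BJ)/def2-SVP in the gas phase; every other level enters as a single point on those geometries. How high is the barrier at the level of the geometries? What does each of the other levels give for the same step? By how much does each number differ from that of the geometries' own level?

A convention comes before any energy: the level is B3LYP-D3(BJ)/def2-SVP in the gas phase and the energies are given in electronic energy, unless something else is named; a barrier is counted from the separated molecules. For the approach of the two molecules, the optimisation yields a barrier of 14.4 kcal/mol in electronic energy above the separated molecules at B3LYP-D3(BJ)/def2-SVP in the gas phase. The single points come next, one level after another. The calculation finds a barrier of 16.4 kcal/mol in electronic energy above the separated molecules at M06-2X/6-31G(d)//B3LYP-D3(BJ)/def2-SVP in the gas phase. The next level in the series has a barrier of 15.1 kcal/mol in electronic energy above the separated molecules at PBE0-D3(BJ)/def2-TZVP//B3LYP-D3(BJ)/def2-SVP in the gas phase. The remaining one returns a barrier of 21.6 kcal/mol in electronic energy above the separated molecules at ωB97X-D/def2-TZVP//B3LYP-D3(BJ)/def2-SVP in the gas phase.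

The energy of the bicycle against the two separate partners is the second quantity. The geometries' own level has a reaction energy in electronic energy between the separate, relaxed molecules of the two sides at B3LYP-D3(BJ)/def2-SVP in the gas phase that comes to -9.0 kcal/mol. The first single point delivers a reaction energy in electronic energy between the separate, relaxed molecules of the two sides at M06-2X/6-31G(d)//B3LYP-D3(BJ)/def2-SVP in the gas phase that comes to -15.5 kcal/mol. Then comes a reaction energy in electronic energy between the separate, relaxed molecules of the two sides at PBE0-D3(BJ)/def2-TZVP//B3LYP-D3(BJ)/def2-SVP in the gas phase that comes to -12.9 kcal/mol. The series closes with a reaction energy in electronic energy between the separate, relaxed molecules of the two sides at ωB97X-D/def2-TZVP//B3LYP-D3(BJ)/def2-SVP in the gas phase that comes to -9.9 kcal/mol.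

The shifts of the barrier are taken in the same order of levels. Set against B3LYP-D3(BJ)/def2-SVP, M06-2X/6-31G(d)//B3LYP-D3(BJ)/def2-SVP raises the barrier, counted from the separated molecules, by 2.0 kcal/mol, both in electronic energy in the gas phase. Set against B3LYP-D3(BJ)/def2-SVP, PBE0-D3(BJ)/def2-TZVP//B3LYP-D3(BJ)/def2-SVP moves the barrier, counted from the separated molecules, by 0.7 kcal/mol, which counts as about the same, both in electronic energy in the gas phase. Set against B3LYP-D3(BJ)/def2-SVP, ωB97X-D/def2-TZVP//B3LYP-D3(BJ)/def2-SVP raises the barrier, counted from the separated molecules, by 7.2 kcal/mol, both in electronic energy in the gas phase.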